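`CC(=O)[N-:7]/[N+:8](C)=[N:4]/C.C[CH:2]=[CH2:1]`

Notes to self on this pair. What stays the same in both reactions: the three-nitrogen partner, `CC(=O)[N-:7]/[N+:8](C)=[N:4]/C`. N7 carries the acetyl group and the formal minus charge, N8 is the middle atom with the formal plus charge and a methyl group, and N4 is double-bonded to N8 and carries the other methyl group. Also unchanged is the alkene's methylene end, C1, and the fact that its other carbon, C2, bears one group. The methyl member, as drawn: `CC(=O)[N-:7]/[N+:8](C)=[N:4]/C.C[CH:2]=[CH2:1]>>CC(=O)[N:7]1[N:8](C)[N:4](C)[C@H:2](C)[CH2:1]1`. Two bonds form, N4-C2 and N7-C1. C2-C1 drops to a single bond, and N4-N8 does too. The drawn product, `CC(=O)[N:7]1[CH2:1][C@@H:2](C)[N:4](C)[N:8]1C`, has a ring of five atoms: N7, N8, N4, C2 and C1.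

The one change is the group on C2. One alkene is `C=CC`, with a methyl group there. The other is `C=COC`, with a methoxy group there, and it reacts as `CC(=O)[N-:7]/[N+:8](C)=[N:4]/C.CO[CH:2]=[CH2:1]>>CO[C@@H:2]1[N:4](C)[N:8](C)[N:7](C(C)=O)[CH2:1]1`, giving `CO[C@H:2]1[CH2:1][N:7](C(C)=O)[N:8](C)[N:4]1C`. C2 gains a bond in this step, which puts the change directly on a reacting atom. C1 is its neighbour.

Open questions. How high is the barrier with each group? How long are the two new bonds at each transition state? Which of them has come further? Where does the step end?

Unless something else is named, an energy here is an electronic energy at ωB97M-V/def2-TZVP on geometries from B3LYP-D3(BJ)/def2-SVP in the gas phase and a barrier is counted from the separated molecules. With the group on C2 swapped, going from the methyl member to the methoxy member raises the barrier in electronic energy above the separated molecules at ωB97M-V/def2-TZVP//B3LYP-D3(BJ)/def2-SVP in the gas phase by 1.4 kcal/mol, from 15.3 kcal/mol to 16.7 kcal/mol.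

Now the transition states. The shape is endo for the methyl member, and endo for the methoxy member. C2 carries the changed group. The bond to ask about is N4-C2, with N7-C1 beside it. N4-C2 at the transition state of the methyl member, 2.17 Å, is longer than N7-C1, 2.08 Å, and N4-C2 at the transition state of the methoxy member, 2.15 Å, is longer than N7-C1, 2.05 Å.

Distances are one thing; how far has each bond come in its bond order? By bond order is meant the Wiberg bond order in the IAO basis, at B3LYP-D3(BJ)/def2-SVP. In the optimised structures, N7-C1 and N4-C2 are about equally far along at the transition state of the methyl member. Turning to the other group, N7-C1 and N4-C2 are about equally far along at the transition state of the methoxy member.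

Side by side, the two members are about the same in the N4-C2 distance, the N7-C1 distance, the share of its change in bond order that N4-C2 has made and the share of its change in bond order that N7-C1 has made, all at the transition state. As for the place on the path, the transition state is early in both members.

Then the far end of the step, the closed ring: the reaction energy in electronic energy between the separate, relaxed molecules of the two sides at ωB97M-V/def2-TZVP//B3LYP-D3(BJ)/def2-SVP in the gas phase for the methyl member, -47.0 kcal/mol, and that for the methoxy member, -47.2 kcal/mol, are about the same.

One more look at the barrier pair, from the geometry calculations: the barrier in electronic energy above the separated molecules at B3LYP-D3(BJ)/def2-SVP in the gas phase for the methyl member, 7.7 kcal/mol, is lower than that for the methoxy member, 9.1 kcal/mol.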